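`C[C@@:5]1(c2cccc([N+](=O)[O-])c2)[CH:3]=[CH:2][CH2:4]1`

The bonds to be made and broken all lie among C5, C3, C2 and C4 of `C[C@@:5]1(c2cccc([N+](=O)[O-])c2)[CH:3]=[CH:2][CH2:4]1>>C/[C:5](c1cccc([N+](=O)[O-])c1)=[CH:3]/[CH:2]=[CH2:4]`. C5-C4 breaks. C5-C3 rises to a double bond, C2-C4 rises to a double bond, and C3-C2 drops to a single bond.

What does the starting structure hold? In `C[C@@:5]1(c2cccc([N+](=O)[O-])c2)[CH:3]=[CH:2][CH2:4]1` a ring of four carbons runs C5, C3, C2, C4 and back to C5. Its one double bond joins C3 and C2. C4 is a methylene carbon, bonded to C2 and C5. C5 bears four different groups: a methyl group, a nitrophenyl ring with the nitro group meta to C5, and the ring atoms C3 and C4. It is therefore a stereocentre as drawn.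

What stands at the other end? The product `[CH2:4]=[CH:2]/[CH:3]=[C:5](/C)c1cccc([N+](=O)[O-])c1` has no four-membered ring, and its stereocentre is gone. The same four carbons now form an open chain, a diene with C4 as its methylene end. The double bonds are C5-C3 and C2-C4, linked by the single bond C3-C2. C5 keeps its methyl group and its nitrophenyl ring, and the drawn product fixes their places: across C5-C3, the methyl group is trans to C2 and the nitrophenyl ring is cis to it.

How much of the molecule is involved? No atom joins or leaves, so reactant and product are isomers. One bond breaks, none forms, and three bonds change order. The methyl group, the nitrophenyl ring and its nitro group carry no bond that changes.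

How high is the saddle point between these two structures?

No structure was relaxed in a solvent: each number there rests on single points at the gas-phase geometries and is set against the gas phase; energies are electronic, at B3LYP-D3(BJ)/def2-SVP, the barrier counted from the minimum at the reactant end of the path; 0.5 kcal/mol or less counts as about the same.

The calculation finds a barrier of 32.7 kcal/mol in the gas phase for this ring opening.

Acetonitrile lowers the barrier by 0.4 kcal/mol in the conductor-like model and raises it by 0.1 kcal/mol in SMD: both count as about the same as in the gas phase.

Toluene lowers the barrier by 0.2 kcal/mol in the conductor-like model and raises it by 0.3 kcal/mol in SMD: both count as about the same as in the gas phase.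

Acetonitrile and toluene leave the barrier about where the other does, 0.2 kcal/mol apart, both in the conductor-like model.

Charges are IAO charges.

The labelled atoms are, as drawn, C5, the carbon bearing the methyl group and the nitrophenyl ring, C4, the methylene carbon, and C3 and C2, the two carbons of the ring double bond; at them C5-C4 breaks, C5-C3 and C2-C4 rise to double bonds, and C3-C2 drops to a single bond.

At the transition state the labelled atoms bear about as much charge, signs aside, as at the reactant end of the path.

In every 100 steps computed alike whose labelled atoms bear about as much charge, signs aside, at the transition state, acetonitrile in the conductor-like model lowers the barrier in 51, raises it in 16 and leaves it about the same in 33: this step belongs to the 33 with about the same barrier; in SMD acetonitrile leaves this step's barrier about the same.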